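Let me take this slowly. I start at the reactant end, where every bond stands as drawn. The reaction as drawn is `C=C[N:2]=[N+:5]=[N-:9].FC(F)(F)[C:6]#[C:7]C(F)(F)F>>C=C[n:2]1[n:5][n:9][c:7](C(F)(F)F)[c:6]1C(F)(F)F`. As drawn, from left to right, this step is a 1,3-dipolar cycloaddition of an azide to an alkyne.

I read the left side first. The azide is a chain of three nitrogens: N2, N5, N9. N2 carries a vinyl group. N5 bears the formal plus charge and N9 the formal minus charge. The other molecule holds four carbons in a row. C6 and C7 are joined by a triple bond, and each of them carries one trifluoromethyl group.

Now the right side. N2 is bonded to C6, and N9 is bonded to C7. So two bonds form: N2-C6 and N9-C7. The product has a ring of five atoms, three nitrogens and two carbons. I check the groups. The vinyl group stays on N2. One trifluoromethyl group stays on C6, the other on C7. The formal charges are gone on the right. I also note two bonds inside the old chains. N5-N9 is a ring bond on the right, and so is C6-C7, which is triple on the left.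

That is the map. The path comes next, and I fix my terms for it. What follows is electronic energy at B3LYP-D3(BJ)/def2-SVP in the gas phase, with each barrier counted from the complex of the two partners, wherever nothing else is named. Also, bond orders are Wiberg bond orders in the IAO basis.

Where does the transition state lie? The transition state lies at 34% of the stretch of the path in which the bonds change. Along the path the bonds change in one stage.

How far have the bond changes come at the transition state? Judged by how far the bond changes have come at the transition state, 21% on average (under 40% early, over 60% late), the transition state is early; the per cent of the stretch says where it lies on the way, which is another measure.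

How high does it stand? The calculation gives a 13.8 kcal/mol barrier in electronic energy above the complex of the two partners at B3LYP-D3(BJ)/def2-SVP in the gas phase. Beside it stands a 17.5 kcal/mol barrier in electronic energy above the complex of the two partners at ωB97M-V/def2-TZVP//B3LYP-D3(BJ)/def2-SVP in the gas phase.

Now I walk on toward the product side. The atoms to watch are N2 and C6, then N9 and C7. At 51% of the stretch of the path in which the bonds change, the electronic energy at B3LYP-D3(BJ)/def2-SVP in the gas phase is 10.0 kcal/mol above the complex of the two partners, with N2-C6 at 1.99 Å (bond order 0.49), N9-C7 at 1.97 Å (0.52).

I stay with N2, C6, N9 and C7. At 98% of that stretch the energy is -47.4 kcal/mol, with N2-C6 at 1.47 Å (bond order 1.15), N9-C7 at 1.40 Å (1.26). The point at 98% of that stretch is not the path's end: its energy stands 24.3 kcal/mol above the minimum at the product end of the path. The computed step carries a -71.7 kcal/mol reaction energy in electronic energy between the minima at the two ends of the path at B3LYP-D3(BJ)/def2-SVP in the gas phase.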